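Student: Which bonds have to be made and broken in `[CH:5]#[N+:2][S-:3].C[C:9](C)=[CH:7]C1CCC1>>C[C:9]1(C)[S:3][N:2]=[CH:5][C@@H:7]1C1CCC1`, and what sits at the atoms that carry them?

Tutor: Two bonds have to be made, C5-C7 and S3-C9, and neither has a counterpart on the left. No bond is lost outright: C7-C9 drops to a single bond, and C5-N2, a triple bond on the left, is a double bond on the right.

The step drawn here, read from left to right, is a 1,3-dipolar cycloaddition of a nitrile sulfide to an alkene.

Take the left side. The nitrile sulfide is a chain of three non-hydrogen atoms, with C5 carrying one hydrogen and S3 standing at the other end. N2 bears a formal positive charge and S3 a formal negative charge. The alkene has its double bond between C7 and C9; C9 carries two methyl groups, and C7 carries one hydrogen and a cyclobutyl group.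

The right side is one molecule, a five-membered ring of three carbons, one sulfur and one nitrogen. The drawing of this product shows no formal charges. C7 is a stereocentre there, drawn as one definite configuration.

The two reaction energies told here are taken between the separate, relaxed molecules of the two sides, as the product side's energy less the reactant side's; in this class two molecules become one; a single level serves throughout, B3LYP-D3(BJ)/def2-SVP in the gas phase, for geometries and harmonic frequencies too; 298.15 K, every species an ideal gas at 1 atm. For this step the calculation gives a reaction energy of -45.3 kcal/mol in electronic energy and of -27.2 kcal/mol in free energy: its correction is +18.1 kcal/mol. +14.9 kcal/mol is the entropy term by itself: two freely moving molecules have become one, which trades translation and rotation for vibration; zero-point energy and thermal enthalpy make up the other +3.2 kcal/mol of the correction. Whatever the class, over 22,021 computed steps in which two molecules become one, the largest with 28 non-hydrogen atoms, +18.1 kcal/mol is the median correction, and from +16.1 kcal/mol to +19.7 kcal/mol lie four in five; so a step of no known class is estimated by its electronic reaction energy plus 18.1 kcal/mol, with 2.0 kcal/mol as the margin. The margin is too narrow for some kinds of joining, though, whose correction is only about 15 kcal/mol. In this class by itself 792 steps are counted: a median correction of +17.5 kcal/mol, with four in five from +16.2 kcal/mol to +18.8 kcal/mol; the step told here stands inside that range. The reaction energy in free energy of a further step of this class is estimated by its electronic reaction energy plus 17.5 kcal/mol, the margin being 1.3 kcal/mol (how far that range reaches from its median); what the margin covers is the correction's spread, not the error of a reaction energy. On this step the rule by the count of molecules gives -27.2 kcal/mol, which is the computed value to the tenth. Worked with the class's median, -45.3 kcal/mol plus 17.5 kcal/mol comes to -27.8 kcal/mol, 0.6 kcal/mol from the computed -27.2 kcal/mol, inside the class's margin of 1.3 kcal/mol; the nearer estimate is the coarser one. B3LYP-D3(BJ)/def2-SVP puts this step's electronic reaction energy too high: on the same geometries ωB97M-V/def2-TZVP gives -52.8 kcal/mol.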